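`CCCc1ccccc1-[c:8]1[n:7][n:2][n:5](C)[n:9]1`

The ring carbon C8 carries a benzene ring, and that benzene ring bears a propyl group next to the point of attachment. N5 carries a methyl group. N7, N2 and N9 carry no group. The ring has five members, one carbon and four nitrogens. They run C8, N7, N2, N5, N9 and back to C8.

The step as drawn is `CCCc1ccccc1-[c:8]1[n:7][n:2][n:5](C)[n:9]1>>CCCc1ccccc1[C:8]#[N+:9][N-:5]C.[N:7]#[N:2]`.

As drawn, from left to right, this step is a loss of dinitrogen from a 2,5-disubstituted tetrazole to a nitrile imine.

C8-N7 breaks and N5-N2 breaks. N7 and N2 leave as dinitrogen, and C8, N9 and N5 stay behind in the chain that carries the benzene ring and the methyl group.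

What should the climb cost? The forecaster pictured the ring opening in a single motion. It reasoned that the cost would come from giving up the ring and from building a charge-separated dipole. The forecaster expected the benzene ring on C8 to help by conjugation, and it mistakenly expected the methyl group on N5, which is a weak electron donor, to comfort the negative end. The forecaster thought the propyl group would limit that conjugation. It expected the dinitrogen bond to develop late on the path.

And the end of the path? The forecaster reasoned that the lost ring and the new dipole would stand against the release of dinitrogen. It expected these effects to nearly cancel, and it expected the products to lie above the reactant in electronic energy.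

How high is the saddle point, then? Unless something else is named, an energy here is an electronic energy at ωB97M-V/def2-TZVP on geometries from B3LYP-D3(BJ)/def2-SVP in the gas phase, and a barrier is counted from the reactant at its lowest located minimum. The step faces a barrier of 49.7 kcal/mol in electronic energy above the reactant at its lowest located minimum at ωB97M-V/def2-TZVP//B3LYP-D3(BJ)/def2-SVP in the gas phase.

The blind forecast of 40.0 kcal/mol for the barrier in electronic energy above the reactant at its lowest located minimum at ωB97M-V/def2-TZVP//B3LYP-D3(BJ)/def2-SVP in the gas phase came out 9.7 kcal/mol too low.

What becomes of that number as the kind of energy changes? With zero-point energy the calculation arrives at a barrier of 45.9 kcal/mol in electronic energy with zero-point energy above the reactant at its lowest located minimum at ωB97M-V/def2-TZVP//B3LYP-D3(BJ)/def2-SVP in the gas phase. Enthalpy stands at a barrier of 46.6 kcal/mol in enthalpy above the reactant at its lowest located minimum at ωB97M-V/def2-TZVP//B3LYP-D3(BJ)/def2-SVP in the gas phase. Free energy comes next, with a barrier of 44.7 kcal/mol in free energy (harmonic, 1 atm) above the reactant at its lowest located minimum at ωB97M-V/def2-TZVP//B3LYP-D3(BJ)/def2-SVP in the gas phase. The other standard state gives a barrier of 44.7 kcal/mol in free energy (harmonic, 1 M) above the reactant at its lowest located minimum at ωB97M-V/def2-TZVP//B3LYP-D3(BJ)/def2-SVP in the gas phase.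

The treatment of low modes after Grimme gives each vibration an entropy between that of a harmonic oscillator and that of a free rotor, nearer the rotor the softer the vibration, while zero-point energy and enthalpy stay harmonic. This treatment yields a barrier of 45.1 kcal/mol in free energy (low modes after Grimme, 1 atm) above the reactant at its lowest located minimum at ωB97M-V/def2-TZVP//B3LYP-D3(BJ)/def2-SVP in the gas phase. Its form for the other standard state yields a barrier of 45.1 kcal/mol in free energy (low modes after Grimme, 1 M) above the reactant at its lowest located minimum at ωB97M-V/def2-TZVP//B3LYP-D3(BJ)/def2-SVP in the gas phase.

From where is the climb counted? The minimum at the reactant end of the path is a starting point of its own. Counted from there, the step has a barrier of 49.7 kcal/mol in electronic energy above the minimum at the reactant end of the path at ωB97M-V/def2-TZVP//B3LYP-D3(BJ)/def2-SVP in the gas phase.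

Where does the step lead? The path has a reaction energy of 23.4 kcal/mol in electronic energy between the minima at the two ends of the path at ωB97M-V/def2-TZVP//B3LYP-D3(BJ)/def2-SVP in the gas phase. It also has a reaction energy of 21.9 kcal/mol in electronic energy between the minima at the two ends of the path at B3LYP-D3(BJ)/def2-SVP in the gas phase. The step has a reaction energy of 25.1 kcal/mol in electronic energy between the separate, relaxed molecules of the two sides at ωB97M-V/def2-TZVP//B3LYP-D3(BJ)/def2-SVP in the gas phase.

The blind forecast of 11.0 kcal/mol for the reaction energy in electronic energy between the separate, relaxed molecules of the two sides at ωB97M-V/def2-TZVP//B3LYP-D3(BJ)/def2-SVP in the gas phase came out 14.1 kcal/mol too low.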